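Let us put the ring on the board, `C[C:7]1=[C:6](C)[CH2:8][S:2](=O)(=O)[CH2:9]1`, and begin where the forecaster began. The forecaster thought of a five-membered cyclic sulfone that should give up its sulfur dioxide in one event. It reasoned that this would be the reverse of adding sulfur dioxide to a conjugated diene. To the forecaster the two sides of the ring looked alike, so it expected the two carbon-sulfur bonds to behave identically and to have equal length at the saddle point. The forecaster reasoned that the methyl groups do not stand on the reacting atoms, and it expected them to change the barrier only marginally. The forecaster argued that the height of the barrier would be set by the strength of the carbon-sulfur bonds of a sulfone. It thought that a cyclic arrangement of six electrons should keep that height in bounds. The forecaster assumed that the electronic energy would go against the extrusion, so the transition state should be central. The sulfur-carbon distances were expected to be stretched beyond a normal bond, and they were expected to be short of full separation.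

Now we go through what is drawn. The ring holds S2, the two methylene carbons C8 and C9, and the two carbons C6 and C7, each of which bears a methyl group. On the product side we have the diene `[CH2:9]=[C:7](C)[C:6](=[CH2:8])C` and, apart from it, `O=[S:2]=O`. So C8-S2 breaks and C9-S2 breaks. C8-C6 rises to a double bond, and C7-C9 rises to a double bond as well. C6-C7 drops to a single bond. What we want to know is how this looks at the top of the path, so we start with the geometry.

In the optimised sulfone we find C8-S2 measuring 1.83 Å at the reactant end of the path and C9-S2 measuring 1.83 Å. We also note that the path has a single stage, and the saddle point on it carries a single imaginary frequency of 322i cm-1. Within that mode, C8-S2 makes up 49% of the stretching of the two breaking bonds in the imaginary mode, and C9-S2 makes up 51% of the stretching of the two breaking bonds in the imaginary mode.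

We take the two distances at the saddle point one at a time. On the C8 side the calculation has C8-S2 measuring 2.21 Å at the transition state. For this bond, the forecast of 2.35 Å for C8-S2 was 0.14 Å too long, which counts as a hit. Across the ring, the optimised structure shows C9-S2 measuring 2.37 Å. The forecast of 2.35 Å for C9-S2 was 0.02 Å too short, which counts as a hit.

Next we ask how the electrons have moved, and for that we need a convention: charges are IAO charges and bond orders are Wiberg bond orders in the IAO basis, at B3LYP-D3(BJ)/def2-SVP. The bonds to sulfur come out with a C8-S2 bond order of 0.41 at the transition state and a C9-S2 bond order of 0.32. In the carbon frame we read a C8-C6 bond order of 1.33, a C7-C9 bond order of 1.39 and a C6-C7 bond order of 1.42. The charges tell us about the departing fragment. Sulfur goes from S2 with a charge of 1.92 e at the reactant end of the path to S2 with a charge of 1.53 e at the transition state. For the methylene carbon on one side we have C8 with a charge of -0.45 e at the reactant end of the path and C8 with a charge of -0.34 e at the transition state. Its partner across the ring is C9 with a charge of -0.45 e at the reactant end of the path and C9 with a charge of -0.32 e at the transition state.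

How far along is the saddle point, counted in bond order? For the pair of bonds to sulfur, the two breaking bonds have made 54% of their change in bond order on average. On the place of the saddle point along the path, the blind forecast that the transition state would be central holds: the saddle point is central.

That leaves the energies, and we fix our convention before we write any on the board: unless something else is named, an energy here is an electronic energy at ωB97M-V/def2-TZVP on geometries from B3LYP-D3(BJ)/def2-SVP in the gas phase, and a barrier is counted from the reactant at its lowest located minimum. For the whole change from ring to fragments the computed result is a reaction energy of 19.1 kcal/mol in electronic energy between the separate, relaxed molecules of the two sides at ωB97M-V/def2-TZVP//B3LYP-D3(BJ)/def2-SVP in the gas phase. The climb to the saddle point comes out as a barrier of 35.3 kcal/mol in electronic energy above the reactant at its lowest located minimum at ωB97M-V/def2-TZVP//B3LYP-D3(BJ)/def2-SVP in the gas phase. Concerning that height, the blind forecast of 36.0 kcal/mol for the barrier in electronic energy above the reactant at its lowest located minimum at ωB97M-V/def2-TZVP//B3LYP-D3(BJ)/def2-SVP in the gas phase was 0.7 kcal/mol too high, which counts as a hit.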